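In `CC(C)O/[CH:2]=[CH:9]/[CH2:8][O:6][C:3]#[N:4]>>CC(C)O[C@H:2]([CH:9]=[CH2:8])[N:4]=[C:3]=[O:6]`, the bond to be made is N4-C2 and the bond to be broken is O6-C8. As drawn, from left to right, this step is a [3,3]-sigmatropic rearrangement of an allylic cyanate or thiocyanate to an isocyanate or isothiocyanate. The reactant `CC(C)O/[CH:2]=[CH:9]/[CH2:8][O:6][C:3]#[N:4]` is an allylic cyanate: its three-carbon allyl chain runs C2, C9, C8, with a double bond between C2 and C9 and a methylene group at C8. O6 stands on C8 and carries the cyano group, whose carbon C3 is bonded to O6 by a single bond and to the terminal nitrogen N4 by a triple bond. The product `[CH2:8]=[CH:9][C@H:2]([N:4]=[C:3]=[O:6])OC(C)C` is an allylic isocyanate: N4 stands on C2, and C3 sits between N4 and O6 with a double bond to each. The oxygen end of the cyanate unit leaves one terminus of the allyl chain, and the nitrogen end of the same unit arrives at the other terminus. Four further bonds change in the same step. C3-O6 rises to a double bond. N4-C3 drops to a double bond. C8-C9 rises to a double bond, and C8 and C9 form the terminal vinyl group of the product. C9-C2 drops to a single bond. At the saddle point the reacting atoms form a ring of six atoms, which runs N4, C3, O6, C8, C9, C2 and back to N4. Next come the groups at these atoms. C2, the carbon that receives N4, bears one hydrogen and an isopropoxy group, attached through its oxygen. That oxygen is joined to the central carbon of the isopropyl unit, which carries two methyl groups, and it stays on C2 from reactant to product. C9, the middle carbon of the chain, bears one hydrogen and no other group. C8, the carbon that gives up O6, bears two hydrogens and no other substituent. O6, C3 and N4 carry no groups of their own. In the product, C2 carries four different groups: the hydrogen, the isopropoxy oxygen, N4 and the vinyl carbon C9. It is drawn as a stereocentre with one defined configuration. A bond's progress is the share made of its change in Wiberg bond order from end to end of the path; the energies, electronic, in the gas phase, at B3LYP-D3(BJ)/def2-SVP, count from the minimum at the reactant end of the path. The step has a barrier of 6.6 kcal/mol and a reaction energy of -24.1 kcal/mol. The saddle point has N4-C2 at 2.70 Å (bond order 0.09) and O6-C8 at 2.04 Å (bond order 0.32). On the mean the two forming and breaking bonds have come 34% of their way at the saddle point; the 162 steps of its class computed alike show a median of 38%, eight of ten between 34% and 41%: this step lies at the lower edge of that span, within a point of its end. Of these steps the half with a reaction energy of -29.8 kcal/mol or under has its saddle points at a median of 36%, the other half at 40%: in this class the bonds have come less far at the saddle points of the more downhill steps; this step is of the less downhill half. Its class beside two others computed alike, in the order of their median reaction energies; each gives that median and the median of how far the bonds have come at the saddle points: a 1,3-dipolar cycloaddition of an azimine to an alkyne, 158 steps: -51.5 kcal/mol, 30%; this step's class, 162 steps: -29.8 kcal/mol, 38%; a 1,3-shift of a silyl group from nitrogen to oxygen, 46 steps: +9.2 kcal/mol, 51%. A next step of this step's class has 4 points to allow for around the class's median: eight of ten or more of its steps keep within that; less far the more downhill that next step is.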